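The question is how large the barrier of the step `C=[CH:1]C.N[O:2][CH:5]=O>>C=[C:1](C)[CH:5]=O.N[OH:2]` is, and what margin a further step of its class calls for. C1 is the inner alkene carbon of propene, `C=[CH:1]C`: it bears a methyl group and H1, and its double bond runs to a methylene end. C5 is the formyl carbon of `N[O:2][CH:5]=O`, a hydroxylamine whose oxygen carries the formyl group: C5 bears a double-bonded oxygen and a hydrogen of its own, and a single bond ties it to O2, which has an amino group on its other side. The steps classed with this one are steps that start from two molecules, taken from a public data set and computed anew; they share one pattern of bonds with it: a carbon-carbon bond forms, a hydrogen-oxygen bond forms, a carbon-hydrogen bond breaks and a carbon-oxygen bond breaks. In the steps of one class the same bonds change and the same ones share an atom; the members have at most 10 non-hydrogen atoms. In propene the C1-H1 bond breaks, and in the other molecule the C5-O2 bond breaks. Between the two molecules the C1-C5 bond forms and the H1-O2 bond forms, each joining an atom of one molecule to an atom of the other. At the saddle point the reacting atoms C1, C5, O2 and H1 form a ring of four atoms. In `C=[C:1](C)[CH:5]=O`, methacrolein, C1 now bears the formyl carbon C5 where H1 stood. In `N[OH:2]`, hydroxylamine, O2 now bears the former H1 where C5 stood. The two barriers are taken from the separated molecules; one level serves throughout, B3LYP-D3(BJ)/def2-SVP, for geometries and harmonic frequencies too; free energies are for ideal gases at 1 atm each, 298.15 K; in this class two molecules meet at the saddle point. A Gibbs free energy of activation adds to the electronic barrier the changes in zero-point energy, thermal enthalpy and, times minus the temperature, entropy. In electronic energy the barrier is 64.1 kcal/mol, in free energy 73.1 kcal/mol: this step's correction comes to +9.0 kcal/mol. By itself the entropy term is +11.9 kcal/mol: two molecules that moved freely are one unit at the saddle point, and that motion is now vibration. The class is counted over 71 steps: their median correction is +8.2 kcal/mol, and four in five of them fall between +6.4 kcal/mol and +9.4 kcal/mol; the step told here lies inside that range. For a further step of the class: its electronic barrier plus 8.2 kcal/mol, margin 1.8 kcal/mol: enough in at least four of five counted steps. Applied here the rule yields 72.3 kcal/mol, the calculation 73.1 kcal/mol; that leaves 0.8 kcal/mol, which is inside the margin.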